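Notes on `CC(C)/[CH:8]=[CH:7]/[CH+][CH:5]=[CH2:9]>>CC(C)[C@@H:8]1[CH2:9][CH+:5]C=[CH:7]1`. C8 carries the isopropyl group, C9 is a methylene end, and C7 and C5 flank the cationic carbon. The open chain has five carbons, with C8 and C9 at its ends. The drawn product has a five-membered ring, with the isopropyl group on a saturated ring carbon. C9-C8 forms. C9-C5 drops to a single bond. C7-C8 drops to a single bond, and the bond from C7 to the central carbon of the chain rises to a double bond.

The forecaster reasoned that the open cation had to twist into a curled shape before C8 and C9 could approach. The forecaster expected that twist to cost energy inside a barrier counted from the lowest minimum. It reasoned that bonding between the termini would grow while the three-carbon portion kept its delocalization. A new sigma bond in a five-membered ring should outweigh the lost pi interaction, and the forecaster expected a closure running downhill. Two losses should temper that. The forecaster argued that the isopropyl group would stop stabilising a charged terminus once C8 became saturated. Delocalization over five centres should shrink to three.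

For the energies, what follows is electronic energy at ωB97M-V/def2-TZVP on geometries from B3LYP-D3(BJ)/def2-SVP in the gas phase wherever nothing else is named, with each barrier counted from the reactant at its lowest located minimum. The calculation finds a barrier in electronic energy above the reactant at its lowest located minimum at ωB97M-V/def2-TZVP//B3LYP-D3(BJ)/def2-SVP in the gas phase that comes to 11.3 kcal/mol. The blind forecast of 17.0 kcal/mol for the barrier in electronic energy above the reactant at its lowest located minimum at ωB97M-V/def2-TZVP//B3LYP-D3(BJ)/def2-SVP in the gas phase was 5.7 kcal/mol too high. Over the whole closure, the calculation arrives at a reaction energy in electronic energy between the separate, relaxed molecules of the two sides at ωB97M-V/def2-TZVP//B3LYP-D3(BJ)/def2-SVP in the gas phase that comes to -11.7 kcal/mol. The blind forecast of -10.0 kcal/mol for the reaction energy in electronic energy between the separate, relaxed molecules of the two sides at ωB97M-V/def2-TZVP//B3LYP-D3(BJ)/def2-SVP in the gas phase was 1.7 kcal/mol too high, which counts as a hit.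

Now the starting point of the count. Moving the zero for the same saddle point gives a barrier in electronic energy above the minimum at the reactant end of the path at ωB97M-V/def2-TZVP//B3LYP-D3(BJ)/def2-SVP in the gas phase that comes to 4.5 kcal/mol.

Next comes the level of theory, with the geometries left alone. With the saddle point and the minima on both sides kept as optimised at B3LYP-D3(BJ)/def2-SVP, the barrier in electronic energy above the reactant at its lowest located minimum in the gas phase comes to 14.3 kcal/mol at B3LYP-D3(BJ)/def2-SVP, 14.2 kcal/mol at B3LYP-D3(BJ)/6-31G(d), 12.3 kcal/mol at M06-2X/6-311+G(d,p), 12.5 kcal/mol at ωB97X-D/def2-SVP and 11.3 kcal/mol at ωB97M-V/def2-TZVP. Now the same comparison as shifts, one level at a time. To begin, in electronic energy in the gas phase, the change from B3LYP-D3(BJ)/def2-SVP to B3LYP-D3(BJ)/6-31G(d)//B3LYP-D3(BJ)/def2-SVP moves the barrier, counted from the reactant at its lowest located minimum, by 0.1 kcal/mol, which counts as about the same. Moving on, in electronic energy in the gas phase, the change from B3LYP-D3(BJ)/def2-SVP to ωB97X-D/def2-SVP//B3LYP-D3(BJ)/def2-SVP lowers the barrier, counted from the reactant at its lowest located minimum, by 1.8 kcal/mol. The third comparison: in electronic energy in the gas phase, the change from B3LYP-D3(BJ)/def2-SVP to M06-2X/6-311+G(d,p)//B3LYP-D3(BJ)/def2-SVP lowers the barrier, counted from the reactant at its lowest located minimum, by 2.0 kcal/mol.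

Solvent comes last, and two media each get two continuum models. For the first medium, going from the gas phase to a conductor-like polarizable continuum model of toluene at B3LYP-D3(BJ)/def2-SVP, in electronic energy, lowers the barrier, counted from the reactant at its lowest located minimum, by 1.4 kcal/mol, and going from the gas phase to the SMD (solvation model based on density) continuum model of toluene at B3LYP-D3(BJ)/def2-SVP, in electronic energy, lowers the barrier, counted from the reactant at its lowest located minimum, by 1.7 kcal/mol. Then the second medium: going from the gas phase to a conductor-like polarizable continuum model of acetonitrile at B3LYP-D3(BJ)/def2-SVP, in electronic energy, lowers the barrier, counted from the reactant at its lowest located minimum, by 2.4 kcal/mol, and going from the gas phase to the SMD (solvation model based on density) continuum model of acetonitrile at B3LYP-D3(BJ)/def2-SVP, in electronic energy, lowers the barrier, counted from the reactant at its lowest located minimum, by 3.0 kcal/mol.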